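Groups on the reacting atoms come first, read off the drawn step `C[Si](C)(C)[C:7]1=[CH:5][C@H:8]2[O:9][C:6](=O)[C@@H:2]1[C:4](Br)=[CH:11]2>>C[Si](C)(C)[c:7]1[cH:5][cH:8][cH:11][c:4](Br)[cH:2]1.O=[C:6]=[O:9]`. The two bonds that have to go start at the bridgeheads C2 and C8 of the reactant `C[Si](C)(C)[C:7]1=[CH:5][C@@H:8]2[CH:11]=[C:4](Br)[C@H:2]1[C:6](=O)[O:9]2`, and each bridgehead carries one hydrogen. C2 is bonded to three carbons: C6, the carbonyl carbon of the lactone bridge; C7, which bears the trimethylsilyl group; and C4, which bears the bromine. So both substituents stand on direct neighbours of C2. C8 has a different neighbourhood: it is bonded to O9, the ring oxygen of the lactone bridge, and to C5 and C11, and those two carry only hydrogen. C6 carries its carbonyl oxygen, and O9 links C6 to C8. C7 and C5 make up one alkene bridge, C4 and C11 the other.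

As drawn, from left to right, this step is a retro-Diels-Alder loss of carbon dioxide from the bicyclic adduct of a 2-pyrone and an alkyne.

Now the bookkeeping of the bonds. Between the labelled atoms two bonds break: C2-C6 and C8-O9. Both tie the lactone bridge to a bridgehead, so cutting them sets C6 and O9 free as one molecule, `O=[C:6]=[O:9]`. Its carbon keeps the carbonyl oxygen it had, and O9-C6 rises to a double bond. The drawing marks no bond as forming between atoms that were apart in the reactant. What stays behind is the set of six carbons C2, C7, C5, C8, C11 and C4, already joined in a ring in the reactant, and in `C[Si](C)(C)[c:7]1[cH:5][cH:8][cH:11][c:4](Br)[cH:2]1` they make up a benzene ring. In that ring C2-C7, C2-C4, C5-C8 and C8-C11, single in the reactant, gain double-bond character. C7-C5 and C4-C11, the double bonds of the reactant, become bonds of the benzene ring. C2, C5, C8 and C11 each bear one hydrogen in the product as they did in the reactant. The trimethylsilyl group stays on C7 and the bromine on C4, and C2 lies between those two carbons, so the substituents end up meta to each other.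

How far a bond has come means the share that it has made of its change in Wiberg bond order between the path's two ends; energies are electronic, at B3LYP-D3(BJ)/def2-SVP, in the gas phase, counted from the minimum at the reactant end of the path. 14.2 kcal/mol is the barrier, -51.1 kcal/mol the reaction energy. At the saddle point C2-C6 measures 1.72 Å (bond order 0.67) and C8-O9 measures 1.95 Å (bond order 0.44). On the mean the two breaking bonds have come 38% of their way at the saddle point; the 372 steps of its class computed alike show a median of 39%, eight of ten between 36% and 41%: this step lies inside that span. Halved at the median of their reaction energies, -53.4 kcal/mol, these steps show a median of 39% at the saddle points of the more downhill half and of 39% in the other half: within a point of each other: in this class the two halves do not part; this step is of the less downhill half. The 167 classes computed alike, cut in three by their median reaction energies: in the most downhill third (-107.9 kcal/mol to -35.0 kcal/mol) the classes' saddle points lie at a median of 26%, in the middle third at 39%, in the third at the uphill end (-7.8 kcal/mol to +38.4 kcal/mol) at 51%; this step's class, at -53.4 kcal/mol, is of the first third; for related steps textbooks know this direction, the more downhill the earlier the saddle point, as the Hammond postulate. In 0 of every 100 steps of this step's class the bond that stands in C2-C6's place is further along at the saddle point than the one in C8-O9's, in 83 the other way round; in 17 the two are level or no call can be made; in this step C8-O9 is the further along. In this step's class the bonds have come within 3 points of the class's median in eight of ten or more of the steps: so much to allow for on a next step of the class.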